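`[CH2:8]=[S+:2][O-:3].C[C:7](C)=[CH:4]c1ncco1>>C[C:7]1(C)[O:3][S:2][CH2:8][C@@H:4]1c1ncco1`

`[CH2:8]=[S+:2][O-:3].C[C:7](C)=[CH:4]C(F)(F)F>>C[C:7]1(C)[O:3][S:2][CH2:8][C@@H:4]1C(F)(F)F`

The two reactions drawn here belong to one class: read from left to right, each is a 1,3-dipolar cycloaddition of a sulfine (a thiocarbonyl oxide) to an alkene.

Both reactions share one sulfine: the methylene carbon C8 is doubly bonded to S2, and O3 is singly bonded to S2, with the formal positive charge on S2 and the formal negative charge on O3. Both alkenes have a double bond between C4 and C7, and C7 carries two methyl groups. C4 carries one hydrogen and one further group. In the oxazol-2-yl member and the trifluoromethyl member alike, two bonds form, C8-C4 and O3-C7, while C8-S2 drops to a single bond and C4-C7 drops to a single bond. No pair of bonded atoms is separated in the drawing.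

The one group that is changed stands directly on C4, an atom of the new bond C8-C4. In the oxazol-2-yl member it is a ring of five atoms, holding one oxygen and one nitrogen and joined to C4 through the ring carbon between them. In the trifluoromethyl member it is a carbon bearing three fluorine atoms. Each product is a saturated ring of five atoms, running O3, S2, C8, C4, C7 and closing on O3, with no formal charges. The methyl groups remain on C7, and the changed group remains on C4, drawn as a stereocentre.

The kind of energy and the medium stay the same throughout: electronic energy, in the gas phase; the zero of both barriers is the separated molecules; which barrier is the lower is said only for gaps over 1.0 kcal/mol; the energies at both levels rest on the geometries optimised at B3LYP-D3(BJ)/def2-SVP.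

The barriers at B3LYP-D3(BJ)/def2-SVP are 8.1 kcal/mol for the oxazol-2-yl member and 5.7 kcal/mol for the trifluoromethyl member: the two lie 2.4 kcal/mol apart, and the trifluoromethyl member has the lower barrier.

At ωB97M-V/def2-TZVP one finds a barrier of 18.3 kcal/mol for the oxazol-2-yl member and of 17.0 kcal/mol for the trifluoromethyl member: the trifluoromethyl member has the lower one, by 1.3 kcal/mol.

From B3LYP-D3(BJ)/def2-SVP to ωB97M-V/def2-TZVP the oxazol-2-yl member's barrier moves by +10.2 kcal/mol and the trifluoromethyl member's by +11.3 kcal/mol; with its sign, as the trifluoromethyl member's barrier less the oxazol-2-yl member's, the gap reads -2.4 kcal/mol and then -1.3 kcal/mol: a move of 1.1 kcal/mol.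

Over 436 counted pairs, made of 356 reactions of this class, the same change of level moves a barrier by 11.6 kcal/mol in the median and a pair's gap by 0.7 kcal/mol, sizes without sign; eight of ten gaps move by 1.1 kcal/mol or less; of the 297 pairs whose gap is called at B3LYP-D3(BJ)/def2-SVP, the order is kept at ωB97M-V/def2-TZVP by 249, turned round by none and too close to call for 48; this pair is one of those counted.

Where a further pair of the class comes in, what the gap is at B3LYP-D3(BJ)/def2-SVP serves as the estimate at ωB97M-V/def2-TZVP, and 1.1 kcal/mol is what eight of ten keep within; against a gap's 0.7 kcal/mol, a barrier's own median move is 11.6 kcal/mol: twice as much or more; the 1.1 kcal/mol comes from the spread of the gaps' moves and holds nothing of the error of either level.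

Worked on this pair: a move of 1.1 kcal/mol, within the 1.1 kcal/mol that eight of ten keep; the pair's order holds: the trifluoromethyl member has the lower barrier at B3LYP-D3(BJ)/def2-SVP and at ωB97M-V/def2-TZVP.

How often such an estimate holds was counted on some computed cases of the class; for further cases it may hold less often.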